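`[CH2:7]=[N+:5]=[N-:2].C/[CH:3]=[CH:1]/C>>C[C@H:3]1[CH2:7][N:5]=[N:2][C@@H:1]1C`

`[CH2:7]=[N+:5]=[N-:2].CO/[CH:1]=[CH:3]/C>>CO[C@@H:1]1[N:2]=[N:5][CH2:7][C@H:3]1C`

The pair shown is made of two reactions of a single class: each time, from left to right as drawn, a 1,3-dipolar cycloaddition of a diazo compound to an alkene.

One change separates the two: the group on C1 is a methyl group in the methyl member and a methoxy group, attached through its oxygen, in the methoxy member. Left-hand side, both members: the diazo compound, a chain of C7, N5 and N2 with C7 as its methylene end and formal charges on N5 and N2, plus an alkene with its double bond between C3 and C1. Right-hand side, both members: one product, a five-membered ring of C3, C7, N5, N2 and C1. New bonds: C7-C3 and N2-C1. C7-N5 drops to a single bond, C3-C1 drops to a single bond, and the formal charges on N5 and N2 are gone. On each side the changed group sits directly on C1, an atom whose bonds change: on the left an alkene carbon, on the right a ring carbon bonded to N2 and C3.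

The level B3LYP-D3(BJ)/def2-SVP and electronic energy are common to the four reaction energies; one definition serves both members: right-hand side less left-hand side, taken between the separate, relaxed molecules of the two sides; reactants and products keep their gas-phase structures, and the solvent model is applied to these in a single-point calculation; a difference of 1.0 kcal/mol or less is too close to call; above that, the lower reaction energy is the more negative or less positive one.

The reaction energies in the gas phase are -33.0 kcal/mol (the methyl member) and -31.5 kcal/mol (the methoxy member); the two differ by 1.5 kcal/mol, with the methyl member the lower.

The methyl member's reaction energy in a conductor-like polarizable continuum model of toluene amounts to -34.2 kcal/mol, the methoxy member's to -32.4 kcal/mol: a difference of 1.8 kcal/mol, and the methyl member lies lower.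

The difference, the methoxy member's reaction energy less the methyl member's, is itself a reaction energy: that of a formal exchange, the methoxy member's reaction run forwards and the methyl member's run backwards.

As the medium changes, the methyl member's reaction energy shifts by -1.2 kcal/mol, the methoxy member's by -0.9 kcal/mol; with its sign, the difference is +1.5 kcal/mol before and +1.8 kcal/mol after the change, 0.3 kcal/mol apart.

In this class, where 134 pairs of 154 reactions are counted, signs aside, the median is 0.9 kcal/mol for a reaction energy's shift and 0.3 kcal/mol for a difference's change, and 0.7 kcal/mol bounds the change in eight pairs out of ten; ranking is possible in the gas phase for 94 pairs: in the conductor-like model of toluene the ranking comes out the same in 90, opposite in none, too close to call in 4; this pair is one of the pairs counted for the class.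

In the case of one more pair from this class, take the difference in the conductor-like model of toluene to be its value in the gas phase: within 0.7 kcal/mol of that value eight times out of ten; the lower member stays the lower in 90 of 94 pairs that can be ranked; a difference changes by 0.3 kcal/mol in the median, a reaction energy on its own shifts by 0.9 kcal/mol: at least twice as much; the counts compare one setting with the other and give no verdict on the continuum model.

For this pair the rule is off by 0.3 kcal/mol, a miss within the 0.7 kcal/mol that covers eight pairs in ten; the methyl member stays the lower member, in the gas phase and in the conductor-like model of toluene.

How often such an estimate holds was counted on some computed cases of the class; for further cases it may hold less often.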